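`[CH:4]#[N+:7][NH-:1].CC[C:2](C)=[S:3]`

Student: What does putting a methoxymethyl group in place of the ethyl group on C2 do to this ring closure?

Tutor: That swap is the single change, so let us begin there. C2 carries an ethyl group in one member and a methoxymethyl group in the other, and its methyl group stays in both. The reaction as drawn for the ethyl member is `[CH:4]#[N+:7][NH-:1].CC[C:2](C)=[S:3]>>CC[C@:2]1(C)[NH:1][N:7]=[CH:4][S:3]1`. The methoxymethyl member has `COC[C:2](C)=[S:3]` as its partner and meets the same `[CH:4]#[N+:7][NH-:1]`. Now read the structures. In the small molecule, C4 is triple-bonded to N7, and N7 is bonded to N1. On the other partner, S3 is double-bonded to C2. Two bonds form: N1-C2 and C4-S3. The product has a ring of five atoms, S3-C2 drops to a single bond, and C4-N7 drops to a double bond. The varied group therefore sits directly on C2, an atom that gains a bond, and its oxygen stands one atom further out. Swapping it leaves two questions open. What happens to the barrier? And what happens at the transition state?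

Take the barrier. What follows is electronic energy at ωB97M-V/def2-TZVP on geometries from B3LYP-D3(BJ)/def2-SVP in the gas phase wherever nothing else is named, with each barrier counted from the separated molecules. In this pair, going from the ethyl member to the methoxymethyl member lowers the barrier in electronic energy above the separated molecules at ωB97M-V/def2-TZVP//B3LYP-D3(BJ)/def2-SVP in the gas phase by 1.5 kcal/mol, from -0.9 kcal/mol to -2.4 kcal/mol.

For the transition states, one more convention applies: bond orders are Wiberg bond orders in the IAO basis and charges are IAO charges, at B3LYP-D3(BJ)/def2-SVP. Begin at the carbon that carries the varied group. How long is the forming bond there in each member? N1-C2 at the transition state of the ethyl member, 2.50 Å, is longer than that bond at the transition state of the methoxymethyl member, 2.46 Å. Then turn to the other new bond, at the sulfur. C4-S3 at the transition state of the methoxymethyl member, 2.70 Å, is longer than that bond at the transition state of the ethyl member, 2.65 Å. How evenly do the two new bonds progress within each member? At the transition state of the ethyl member, C4-S3 and N1-C2 are about equally far along, and N1-C2 and C4-S3 are about equally far along at the transition state of the methoxymethyl member. Where does this point lie on the path? The transition state is early in both members.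

Next, look at the charges, starting with the carbon under change. The charge on C2 at the transition state of the methoxymethyl member, -0.06 e, is more negative than that at the transition state of the ethyl member, -0.03 e. For the remaining reacting atoms, the two members are about the same in the charge on C4, the charge on N1 and the charge on S3, all at the transition state.

Where does the step end? The reaction energy in electronic energy between the separate, relaxed molecules of the two sides at ωB97M-V/def2-TZVP//B3LYP-D3(BJ)/def2-SVP in the gas phase for the methoxymethyl member, -69.3 kcal/mol, is lower than that for the ethyl member, -66.7 kcal/mol.

Finally, back to the barriers: the barrier in electronic energy above the separated molecules at B3LYP-D3(BJ)/def2-SVP in the gas phase for the ethyl member, -4.0 kcal/mol, is higher than that for the methoxymethyl member, -6.7 kcal/mol.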